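`COC(=O)C[C:1]1([C:7](C)=O)[CH:5]=[CH:2][CH:6]=[CH:8]1>>COC(=O)C[C:1]1=[CH:8][CH:6]=[CH:2][C@@H:5]1[C:7](C)=O`

`C[C:7](=O)[C:1]1(C2CC2)[CH:5]=[CH:2][CH:6]=[CH:8]1>>C[C:7](=O)[C@H:5]1[C:1](C2CC2)=[CH:8][CH:6]=[CH:2]1`

The two reactions drawn here belong to one class: read from left to right, each is a [1,5]-sigmatropic shift of an acyl group around a cyclopentadiene ring.

The single change between the two structures is the group on C1: the (methoxycarbonyl)methyl member carries a methylene linked to a methyl ester there, the cyclopropyl member a cyclopropyl ring joined through one of its carbons. Everything else in the two drawings is the same. Each starting molecule is a cyclopentadiene with one saturated ring carbon, and that carbon bears two groups. In both, C1 is this saturated carbon, holding the varied group and an acetyl group whose carbonyl carbon is C7. The other four ring atoms, C5, C2, C6 and C8, each carry one hydrogen; C5-C2 and C6-C8 are the double bonds. In both reactions C7-C1 breaks and C7-C5 forms. The acetyl group ends on C5, the ring neighbour of C1. In the ring, C1-C8 rises to a double bond, C2-C6 rises to a double bond, C5-C2 drops to a single bond and C6-C8 drops to a single bond. The varied group stays on C1, directly on the atom that loses the acetyl group. The products are again cyclopentadienes: C5 is now the saturated ring carbon, with one hydrogen and the acetyl group, and C1, still bearing the varied group, is a doubly bonded ring carbon.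

One set of geometries, from the gas phase, serves both media; both members' barriers are counted from the reactant at its lowest located minimum; which barrier is the lower is said only for gaps over 1.0 kcal/mol; the numbers compared are electronic energies at B3LYP-D3(BJ)/def2-SVP.

The (methoxycarbonyl)methyl member's barrier stands at 20.3 kcal/mol and the cyclopropyl member's at 18.4 kcal/mol in the gas phase; between the two lies a gap of 1.9 kcal/mol, the cyclopropyl member being the lower.

The (methoxycarbonyl)methyl member comes to a barrier of 20.5 kcal/mol in a conductor-like polarizable continuum model of toluene, the cyclopropyl member to one of 18.8 kcal/mol: the cyclopropyl member has the lower barrier, by 1.7 kcal/mol.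

Going from the gas phase to the conductor-like model of toluene, the barrier of the (methoxycarbonyl)methyl member moves by +0.2 kcal/mol, that of the cyclopropyl member by +0.4 kcal/mol; the cyclopropyl member's barrier less the (methoxycarbonyl)methyl member's makes a gap of -1.9 kcal/mol before the change and of -1.7 kcal/mol after, a move of 0.2 kcal/mol.

Across 119 counted pairs of 98 reactions in this class, a barrier's move has a median size of 0.2 kcal/mol, a gap's move one of 0.1 kcal/mol, and eight of ten gaps move by no more than 0.3 kcal/mol; where the gap is called in the gas phase, in 33 pairs, the order holds in the conductor-like model of toluene in 29, turns in none and is too close to call in 4; this pair is among those counted.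

Should a further pair of this class come up, carry the gap over from the gas phase to the conductor-like model of toluene unchanged and allow 0.3 kcal/mol, which covers eight cases of ten; a barrier by itself moves by 0.2 kcal/mol in the median, at least twice as far as a gap (0.1 kcal/mol); these numbers leave aside how near the continuum model comes to the truth.

The gap of this pair moves by 0.2 kcal/mol, which lies within the 0.3 kcal/mol that covers eight cases of ten; the cyclopropyl member has the lower barrier in the gas phase and in the conductor-like model of toluene alike: the order holds.

How often such an estimate holds was counted on some computed cases of the class; for further cases it may hold less often.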